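Look at the reactant `C=[CH:9][CH:4](C)[C:6](=C)[NH2:8]` and see what sits on the reacting atoms. C4 is a saturated carbon that bears a methyl group, the vinyl group whose inner carbon is C9, and C6. C6 is one end of a carbon-carbon double bond to a terminal methylene group, and it bears the amino nitrogen N8. Now look at the product `C=[CH:9][C:6](=C)[CH:4](C)[NH2:8]`. What has changed? The vinyl group and the amino group have swapped places. C6-C9 forms and C4-N8 forms, while C4-C9 breaks and C6-N8 breaks. C4, C6, N8 and C9 are the reacting atoms, and they make a ring of four atoms at the transition state.

What would you say with the structures alone? The forecaster reasoned that a four-centre swap of two groups in a neutral molecule, with no catalyst to help, should cost a great deal of energy. It thought that the vinyl carbon could bridge C4 and C6 through its pi system, and that this should soften the barrier somewhat. The forecaster argued that the amino group would be a poor leaving group. The forecaster judged the vinyl shift to be the easier of the two because C6 is unsaturated, so that C9 could attach to C6 before leaving C4. It therefore expected C6-C9 to be close to a finished single bond at the transition state, and it expected C4-C9 to be stretched but partly intact. By change in bond order, C6-C9 should then be further along than C4-C9.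

The RGD1 data set gives the saddle point and the energies: electronic energies at B3LYP-D3/TZVP in the gas phase, each side as the set optimised it. Ours, on the set's geometries, are the bond orders (Wiberg, IAO basis) and the IAO charges, at B3LYP-D3(BJ)/def2-SVP. The set assigned the saddle point to this reaction with a trained classifier, and it reports no path followed from it at a DFT level.

How long are the four bonds at the saddle point? The optimised structure has 2.45 Å for C6-C9 and 2.39 Å for C4-N8 and 1.51 Å for C4-C9 and 1.32 Å for C6-N8 at the transition state. For the new carbon-carbon bond, the forecast of 1.55 Å for C6-C9 is 0.90 Å shorter than the calculated value. The forecast of 1.75 Å for C4-C9 is 0.24 Å longer than the calculated value. How far has each bond come? In bond order, C6-C9 has made 1% of its change in bond order, and C4-C9 has made 1% of its change in bond order. Setting these two side by side, the blind forecast that C6-C9 would be further along than C4-C9 at the transition state does not hold: at the transition state, C4-C9 and C6-C9 are about equally far along. And the nitrogen? You find C6-N8 with a bond order of 1.53 at the transition state, and C6-N8 has made -34% of its change in bond order. As a whole, the saddle point is early.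

How high is the barrier? The calculation gives a 59.2 kcal/mol barrier above the reactant. On that height, the blind forecast of 85.0 kcal/mol for the barrier lies 25.8 kcal/mol over the calculated value. How do the two sides compare? Between them stands a reaction energy that comes to 3.2 kcal/mol. For the way back you have a reverse barrier above the product that comes to 56.0 kcal/mol.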